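`COC(=O)[N-:4][N+:8](C)=[CH2:7].COC(=O)O[CH:3]=[CH2:5]`

Two bonds have to be made, C7-C5 and N4-C3, and I set them against the reaction as drawn: `COC(=O)[N-:4][N+:8](C)=[CH2:7].COC(=O)O[CH:3]=[CH2:5]>>COC(=O)O[C@H:3]1[N:4](C(=O)OC)[N:8](C)[CH2:7][CH2:5]1`. C7-N8 drops to a single bond. C5-C3 drops to a single bond as well. The step drawn here, read from left to right, is a 1,3-dipolar cycloaddition of an azomethine imine to an alkene.

I take the dipole now: `[CH2:7]=[N+:8](C)[N-:4]C(=O)OC`. N8 carries a methyl group and the formal positive charge, and it is double-bonded to C7, a methylene carbon. N4 is bonded to N8, carries the formal negative charge and holds a methoxycarbonyl group. The alkene is `[CH2:5]=[CH:3]OC(=O)OC`. It carries no formal charge. C3 holds the methoxycarbonyloxy group through an oxygen atom, and C5 is the methylene end. So C7 has to reach C5, and N4 has to reach C3.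

I walk round the drawn product: C3, N4, N8, C7, C5, and back to C3. The dipole brings N4, N8 and C7 into the ring. The alkene brings C3 and C5. The ring of the product, as drawn, has five members. C3 keeps its methoxycarbonyloxy group. N4 keeps its methoxycarbonyl group, and N8 keeps its methyl group. I note one more fact of the calculation: the transition state has the endo shape.

Now I fix my terms. Unless something else is named, barriers are counted from the complex of the two partners and given in electronic energy, in the gas phase, at B3LYP-D3(BJ)/def2-SVP. Bond orders are Wiberg bond orders in the IAO basis.

I walk the path from the reactant end, and I watch C7-C5 and N4-C3. Once 23% of the stretch of the path in which the bonds change lies behind, the electronic energy at B3LYP-D3(BJ)/def2-SVP in the gas phase has come to 7.0 kcal/mol above the complex of the two partners; C7-C5 measures 2.52 Å (bond order 0.14), N4-C3 measures 2.45 Å (0.12).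

Where does the transition state lie? The transition state is reached at 41% of the stretch of the path in which the bonds change.

How high is the barrier? The calculation gives a 9.7 kcal/mol barrier in electronic energy above the complex of the two partners at B3LYP-D3(BJ)/def2-SVP in the gas phase. Beside it stands a 13.7 kcal/mol barrier in electronic energy above the complex of the two partners at ωB97M-V/def2-TZVP//B3LYP-D3(BJ)/def2-SVP in the gas phase.

By bond order, is this transition state early or late? The two forming bonds have made 31% of their change in bond order at the transition state, on average: by that measure (under 40% early, over 60% late) it is early; where it lies on the way, in per cent of the stretch, is another measure. Along the path the bonds change in one stage.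

I go back to C7-C5 and N4-C3 on the descent. Once 75% of the stretch of the path in which the bonds change lies behind, the electronic energy at B3LYP-D3(BJ)/def2-SVP in the gas phase has come to 9.9 kcal/mol below the complex of the two partners; C7-C5 measures 1.71 Å (bond order 0.87), N4-C3 measures 1.95 Å (0.64).

From the point at 75% of that stretch the energy has 32.2 kcal/mol yet to fall to the minimum at the product end of the path. The computed step has a reaction energy of -42.1 kcal/mol in electronic energy between the minima at the two ends of the path at B3LYP-D3(BJ)/def2-SVP in the gas phase.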